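Look at the two molecules before anything else, and put the step on the board: `COC(=O)C[C:1]#[N+:8][S-:2].c1csc([C:7]#[CH:6])c1>>COC(=O)C[c:1]1[n:8][s:2][cH:6][c:7]1-c1cccs1`. What sits on the reacting atoms? C1 carries a methylene group, and that methylene carries the methyl ester. C1 is triply bonded to N8, which bears the formal plus charge, and N8 is bonded to S2, which bears the formal minus charge and carries nothing else. In the other molecule, C7 carries the thiophene ring, and C6, at the other end of the triple bond, carries one hydrogen. What has to happen? C1-C7 forms and S2-C6 forms, and that closes a five-membered ring of C1, N8, S2, C6 and C7. As drawn, from left to right, this step is a 1,3-dipolar cycloaddition of a nitrile sulfide to an alkyne.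

Where do the structures come from? The saddle point and the minima on both sides were optimised at B3LYP-D3(BJ)/def2-SVP, and every other level here is a single point on those geometries. That leaves you two open questions. How high is the barrier, and how far does its number differ from level to level? What follows is electronic energy at B3LYP-D3(BJ)/def2-SVP in the gas phase wherever nothing else is named, with each barrier counted from the separated molecules. The geometry's own level gives a barrier in electronic energy above the separated molecules at B3LYP-D3(BJ)/def2-SVP in the gas phase that comes to 3.5 kcal/mol. Beside it stands a reaction energy of -83.0 kcal/mol in electronic energy between the separate, relaxed molecules of the two sides at B3LYP-D3(BJ)/def2-SVP in the gas phase.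

Now hold the structures still and change the level. Which one do you take next? Take the level that keeps the basis set of the optimisation and drops the dispersion term from its name. This single point returns a barrier in electronic energy above the separated molecules at B3LYP/def2-SVP//B3LYP-D3(BJ)/def2-SVP in the gas phase that comes to 15.2 kcal/mol. For the two sides of the step you get a reaction energy of -72.2 kcal/mol in electronic energy between the separate, relaxed molecules of the two sides at B3LYP/def2-SVP//B3LYP-D3(BJ)/def2-SVP in the gas phase. Set against B3LYP-D3(BJ)/def2-SVP, B3LYP/def2-SVP//B3LYP-D3(BJ)/def2-SVP raises the barrier, counted from the separated molecules, by 11.7 kcal/mol, both in electronic energy in the gas phase.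

What about another basis set? Put the dispersion term back and change the basis set alone. The calculation arrives at a barrier in electronic energy above the separated molecules at B3LYP-D3(BJ)/6-31G(d)//B3LYP-D3(BJ)/def2-SVP in the gas phase that comes to 4.2 kcal/mol, and the two sides stand at a reaction energy of -83.5 kcal/mol in electronic energy between the separate, relaxed molecules of the two sides at B3LYP-D3(BJ)/6-31G(d)//B3LYP-D3(BJ)/def2-SVP in the gas phase. Set against B3LYP-D3(BJ)/def2-SVP, B3LYP-D3(BJ)/6-31G(d)//B3LYP-D3(BJ)/def2-SVP moves the barrier, counted from the separated molecules, by 0.7 kcal/mol, which counts as about the same, both in electronic energy in the gas phase.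

And a different functional? Keep that basis set and change the functional. Here you find a barrier in electronic energy above the separated molecules at M06-2X/6-31G(d)//B3LYP-D3(BJ)/def2-SVP in the gas phase that comes to 8.7 kcal/mol, with a reaction energy of -84.8 kcal/mol in electronic energy between the separate, relaxed molecules of the two sides at M06-2X/6-31G(d)//B3LYP-D3(BJ)/def2-SVP in the gas phase. Set against B3LYP-D3(BJ)/def2-SVP, M06-2X/6-31G(d)//B3LYP-D3(BJ)/def2-SVP raises the barrier, counted from the separated molecules, by 5.2 kcal/mol, both in electronic energy in the gas phase.

One level remains, with that functional and one more basis set. It returns a barrier in electronic energy above the separated molecules at M06-2X/6-311+G(d,p)//B3LYP-D3(BJ)/def2-SVP in the gas phase that comes to 8.7 kcal/mol, with a reaction energy of -81.4 kcal/mol in electronic energy between the separate, relaxed molecules of the two sides at M06-2X/6-311+G(d,p)//B3LYP-D3(BJ)/def2-SVP in the gas phase. Set against B3LYP-D3(BJ)/def2-SVP, M06-2X/6-311+G(d,p)//B3LYP-D3(BJ)/def2-SVP raises the barrier, counted from the separated molecules, by 5.2 kcal/mol, both in electronic energy in the gas phase.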